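The bromo member, as drawn: `C[C@@H:5]1[CH:2]=[C:4](Br)[CH2:7][S:8]1(=O)=O>>C/[CH:5]=[CH:2]/[C:4](Br)=[CH2:7].O=[S:8]=O`. The acetyl member, as drawn: `CC(=O)[C:4]1=[CH:2][C@H:5](C)[S:8](=O)(=O)[CH2:7]1>>CC(=O)[C:4](/[CH:2]=[CH:5]/C)=[CH2:7].O=[S:8]=O`. The two reactions shown share their class: either one, taken from left to right as drawn, is a cheletropic loss of sulfur dioxide from a 3-sulfolene to a diene.

Common to both members: the left-hand side is one molecule built on a five-membered ring of S8, C5, C2, C4 and C7, with two oxygens on S8, a methyl group on C5 and a double bond between C2 and C4. The right-hand side is two molecules: sulfur dioxide, holding S8 and its two oxygens, and an open-chain diene running C5, C2, C4, C7, with the methyl group at its C5 end. Gone on the right: C5-S8 and C7-S8 break. New on the right: C5-C2 rises to a double bond and C4-C7 rises to a double bond, while C2-C4 drops to a single bond. One group changes from member to member, the substituent on C4: a bromine atom in the bromo member, an acetyl group attached through its carbonyl carbon in the acetyl member. On the left-hand side it sits on a ring carbon with no bond to S8, next to C7, which has one. C4 is itself an atom of C2-C4 and C4-C7, two of the bonds that change. On the right-hand side the group sits on C4 again, an inner carbon of the diene.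

One definition serves both members: right-hand side less left-hand side, taken between the separate, relaxed molecules of the two sides; the structures of reactants and products were optimised once, at B3LYP-D3(BJ)/def2-SVP, and both levels use them; which member has the lower, that is the more negative, reaction energy is said only for differences above 1.0 kcal/mol; gas phase and electronic energy are common to the four reaction energies. The bromo member's reaction energy at B3LYP-D3(BJ)/def2-SVP amounts to 6.3 kcal/mol, the acetyl member's to 10.8 kcal/mol: the bromo member is lower in reaction energy by 4.5 kcal/mol. For the reaction energy at ωB97M-V/def2-TZVP the calculation returns 15.2 kcal/mol for the bromo member and 20.2 kcal/mol for the acetyl member, so that the bromo member lies 5.0 kcal/mol lower. The difference, the acetyl member's reaction energy less the bromo member's, is itself a reaction energy: that of a formal exchange, the acetyl member's reaction run forwards and the bromo member's run backwards. As the level changes, the bromo member's reaction energy shifts by +8.9 kcal/mol, the acetyl member's by +9.4 kcal/mol; the difference between the two changes by 0.5 kcal/mol, from +4.5 kcal/mol to +5.0 kcal/mol. The count for this class covers 397 pairs built from 293 reactions: signs aside, the median is 9.1 kcal/mol for a reaction energy's shift and 0.7 kcal/mol for a difference's change, and 1.5 kcal/mol bounds the change in eight pairs out of ten; ranking is possible at B3LYP-D3(BJ)/def2-SVP for 300 pairs: at ωB97M-V/def2-TZVP the ranking comes out the same in 269, opposite in none, too close to call in 31; that count includes this pair. On a further pair from this class, the difference at B3LYP-D3(BJ)/def2-SVP serves as the estimate at ωB97M-V/def2-TZVP, to within 1.5 kcal/mol eight times out of ten; the lower member stays the lower in 269 of 300 pairs that can be ranked; single reaction energies are shifted at least twice as much, 9.1 kcal/mol against 0.7 kcal/mol in the median; the accuracy of either level is not what these counts test. Held against that rule, this pair's difference changes by 0.5 kcal/mol, within the rule's 1.5 kcal/mol; and the bromo member keeps the lower reaction energy from B3LYP-D3(BJ)/def2-SVP to ωB97M-V/def2-TZVP.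

How often such an estimate holds was counted on some computed cases of the class; for further cases it may hold less often.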